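Groups on or next to the reacting atoms, straight off the drawing: `C[Si](C)(C)C[CH2:3]/[CH:5]=[CH:6]\[CH:2]=[CH2:8]>>C[Si](C)(C)C/[CH:3]=[CH:5]\[CH:6]=[CH:2]/[CH3:8]`. The step drawn here, read from left to right, is a [1,5]-sigmatropic hydrogen shift.

C3 is a methylene carbon in the reactant. It bears H3, a second hydrogen and the vinylic carbon C5, and its remaining neighbour is another methylene carbon, the one that carries the trimethylsilyl group. Note for later: the silicon stands on no reacting atom. It sits one carbon out from C3, and none of its bonds changes. At the other end of the chain, C8 is a bare terminal methylene carbon with two hydrogens and no substituent, double-bonded to C2. Between C3 and C8 lie C5, C6 and C2, each carrying one hydrogen and nothing else. The reactant is an open chain of six carbons ending in a conjugated diene: the double bonds are C5-C6 and C2-C8, with C5-C6 drawn cis, C3 and C2 on the same side.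

The hydrogen H3 changes carbon: the H3-C3 bond breaks and the new H3-C8 bond forms, across the five-carbon stretch C3, C5, C6, C2, C8. Four carbon-carbon bonds change in the same step. C3-C5 rises to a double bond, and C6-C2 rises to a double bond. C5-C6 drops to a single bond, and C2-C8 drops to a single bond.

New in the product: a methyl group at C8, and a conjugated diene with double bonds C3-C5 and C6-C2, both drawn cis. C3 now bears one hydrogen, and the methylene carbon with the trimethylsilyl group stands directly on the new double bond.

Gas phase, electronic energies, barriers from the reactant at its lowest located minimum; the geometries come from B3LYP-D3(BJ)/def2-SVP. From B3LYP-D3(BJ)/def2-SVP to ωB97M-V/def2-TZVP this step's barrier goes from 36.4 kcal/mol to 39.7 kcal/mol: by +3.3 kcal/mol. Of its class 502 steps are computed alike: for them that move has a median of +3.3 kcal/mol, and eight of ten lie between +0.8 kcal/mol and +4.5 kcal/mol: this step lies inside that span. The barrier at B3LYP-D3(BJ)/def2-SVP with the class's median added came within 2.5 kcal/mol of the barrier at ωB97M-V/def2-TZVP in eight of ten or more of these steps: allow for as much on a next step of the class. Held against this step: the sum, 39.7 kcal/mol, lies 0.0 kcal/mol from the barrier at ωB97M-V/def2-TZVP, 39.7 kcal/mol: inside the allowance.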